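Look at `C/[C:6](N)=[N:9]/[CH:4]=[CH:7]\C` and read what hangs where. C6 carries a methyl group and an amino group and is drawn with a double bond to N9. N9 is joined by a single bond to C4, and C4 is drawn with a double bond to C7, which carries a methyl group of its own. So you have a chain of four atoms, C6, N9, C4 and C7, with a substituted carbon at each end.

What does the product ask of this chain? In `C[C:6]1(N)[N:9]=[CH:4][CH:7]1C` the two ends are joined: C6-C7 forms. C4-C7 drops to a single bond, C4-N9 rises to a double bond, and C6-N9 drops to a single bond. The amino group and its methyl neighbour remain on C6, and the other methyl group remains on C7. How are the reacting atoms arranged at the saddle point? They form a ring of four atoms.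

The saddle point and the minima on both sides of it were optimised at B3LYP-D3(BJ)/def2-SVP. The other levels you will meet are single points on those structures. Now you have questions to ask. How high is the barrier for closing this chain? How much does the answer depend on the level you name with it?

You need a convention before any energy, and here it is: what follows is electronic energy at B3LYP-D3(BJ)/def2-SVP in the gas phase wherever nothing else is named, with each barrier counted from the minimum at the reactant end of the path.

Take the shifts one level at a time, and begin by keeping the basis set as it is. In the calculation, going from B3LYP-D3(BJ)/def2-SVP to B3LYP/def2-SVP//B3LYP-D3(BJ)/def2-SVP, in electronic energy in the gas phase, moves the barrier, counted from the minimum at the reactant end of the path, by 0.9 kcal/mol, which counts as about the same. Then turn to the remaining level, where going from B3LYP-D3(BJ)/def2-SVP to ωB97M-V/def2-TZVP//B3LYP-D3(BJ)/def2-SVP, in electronic energy in the gas phase, moves the barrier, counted from the minimum at the reactant end of the path, by 0.5 kcal/mol, which counts as about the same.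

And the barriers themselves, in that order of levels? For this ring closure, the barrier in electronic energy above the minimum at the reactant end of the path in the gas phase, always with the saddle point and the minima on both sides as optimised at B3LYP-D3(BJ)/def2-SVP, comes to 56.9 kcal/mol at B3LYP-D3(BJ)/def2-SVP, 57.7 kcal/mol at B3LYP/def2-SVP and 57.4 kcal/mol at ωB97M-V/def2-TZVP.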